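Start with the drawing, `C[C@@H:1]1[NH:9][C:6](=O)[CH2:5]1>>C[CH:1]=[CH2:5].O=[C:6]=[NH:9]`, and see what sits on the reacting atoms: a methyl group and a hydrogen on C1, two hydrogens on C5, a carbonyl oxygen on C6, a hydrogen on N9. A carbon-carbon bond breaks, a carbon-nitrogen bond breaks, a carbon-carbon single bond becomes a double bond and a carbon-nitrogen single bond becomes a double bond: this pattern the step shares with the other members of its class, steps that start from one molecule, all from two public data sets, all recomputed at one level. The class takes in which changing bonds share an atom and leaves out all else in a structure; in size the members go up to 9 non-hydrogen atoms.

What are you looking at on the left? A single molecule, a beta-lactam with a four-membered ring. Follow that ring round: C1 is bonded to N9, N9 to C6, C6 to C5, and C5 back to C1. The amide link lies between C6 and N9, and C1 is the ring's one stereocentre. Where does the ring open? At two opposite edges: C5-C6 breaks, and C1-N9 breaks. What do you get from the other two edges? C1-C5 rises to a double bond, and that gives you propene, with the methyl group on C1 and a methylene end at C5. C6-N9 rises to a double bond, and that gives you isocyanic acid, in which C6 now bears two double bonds, one to N9 and one to oxygen. C1, now a doubly bonded carbon, is a stereocentre no more. One molecule on the left, two on the right. At the saddle point C1, C5, C6 and N9 form a ring of four atoms.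

B3LYP-D3(BJ)/def2-SVP for energies, geometries and harmonic frequencies alike, an ideal gas at 298.15 K and 1 atm; in this class one molecule passes through the saddle point, and barriers count from the minimum at the reactant end of the path. Zero-point energy, thermal enthalpy and entropy all change on the way up; the first two changes, and minus the temperature times the third, make the electronic barrier a free energy of activation. This step has an electronic barrier of 49.7 kcal/mol; in free energy it stands at 46.1 kcal/mol: a correction of -3.6 kcal/mol. One molecule keeps its translation and nearly all its rotation: the entropy term alone comes to -1.1 kcal/mol. In the 77 steps counted for this class the median correction is -3.5 kcal/mol, four in five from -4.7 kcal/mol to -2.2 kcal/mol; this step's correction lies inside that range. Taking 3.5 kcal/mol off the electronic barrier of each of these steps gave the one in free energy to within 1.3 kcal/mol in at least four cases in five: the margin to keep. For this step the median correction gives 46.2 kcal/mol, the computed barrier 46.1 kcal/mol: a gap of 0.1 kcal/mol, inside the margin.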